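We start from the ring of atoms in which the bonds change, and to see it we write the step out: `N#CC[C:5](CC#N)=[S+:7][O-:9].FC(F)(F)[C:2]#[C:3]C(F)(F)F>>N#CC[C:5]1(CC#N)[S:7][O:9][C:3](C(F)(F)F)=[C:2]1C(F)(F)F`. At the saddle point the reacting atoms C5, S7, O9, C3 and C2 form a ring of five atoms. On the left, C5 carries two cyanomethyl groups and is doubly bonded to S7; S7 bears a formal plus charge, and O9 on it bears a formal minus charge. In the partner, C2 and C3 are triply bonded, and each carries a trifluoromethyl group. Reading across the arrow, C5-C2 forms and O9-C3 forms, while C5-S7 drops to a single bond and C2-C3 drops to a double bond.

The step drawn here, read from left to right, is a 1,3-dipolar cycloaddition of a sulfine (a thiocarbonyl oxide) to an alkyne.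

We have the saddle point and the minima on both sides as optimised at B3LYP-D3(BJ)/def2-SVP in the gas phase, and every other level is a single point on those geometries. What barrier does each level give? What reaction energy? And how far does each barrier lie from the one at the level of the geometry?

Energies are given in electronic energy at B3LYP-D3(BJ)/def2-SVP in the gas phase, unless something else is named, and a barrier is counted from the separated molecules. The level of the geometry itself has a 6.4 kcal/mol barrier in electronic energy above the separated molecules at B3LYP-D3(BJ)/def2-SVP in the gas phase. Beside it we write a 16.3 kcal/mol barrier in electronic energy above the separated molecules at B3LYP/6-31G(d)//B3LYP-D3(BJ)/def2-SVP in the gas phase. With that basis set and a second functional, the calculation gives an 8.5 kcal/mol barrier in electronic energy above the separated molecules at M06-2X/6-31G(d)//B3LYP-D3(BJ)/def2-SVP in the gas phase. Next on the board stands an 11.7 kcal/mol barrier in electronic energy above the separated molecules at ωB97X-D/def2-SVP//B3LYP-D3(BJ)/def2-SVP in the gas phase. Keeping that functional and changing the basis set brings a 22.1 kcal/mol barrier in electronic energy above the separated molecules at ωB97X-D/def2-TZVP//B3LYP-D3(BJ)/def2-SVP in the gas phase. The last entry is a 17.3 kcal/mol barrier in electronic energy above the separated molecules at ωB97M-V/def2-TZVP//B3LYP-D3(BJ)/def2-SVP in the gas phase.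

Now the two sides of the arrow, with the levels in the same order. We begin with a reaction energy in electronic energy between the separate, relaxed molecules of the two sides at B3LYP-D3(BJ)/def2-SVP in the gas phase that comes to -68.9 kcal/mol. The two single points that share a basis set yield a reaction energy in electronic energy between the separate, relaxed molecules of the two sides at B3LYP/6-31G(d)//B3LYP-D3(BJ)/def2-SVP in the gas phase that comes to -56.8 kcal/mol and a reaction energy in electronic energy between the separate, relaxed molecules of the two sides at M06-2X/6-31G(d)//B3LYP-D3(BJ)/def2-SVP in the gas phase that comes to -74.7 kcal/mol. The computed values for the next pair are a reaction energy in electronic energy between the separate, relaxed molecules of the two sides at ωB97X-D/def2-SVP//B3LYP-D3(BJ)/def2-SVP in the gas phase that comes to -72.8 kcal/mol and a reaction energy in electronic energy between the separate, relaxed molecules of the two sides at ωB97X-D/def2-TZVP//B3LYP-D3(BJ)/def2-SVP in the gas phase that comes to -51.4 kcal/mol. The column closes with a reaction energy in electronic energy between the separate, relaxed molecules of the two sides at ωB97M-V/def2-TZVP//B3LYP-D3(BJ)/def2-SVP in the gas phase that comes to -56.7 kcal/mol.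

We return to the barrier and set each single point against the level of the geometry. In electronic energy in the gas phase, the change from B3LYP-D3(BJ)/def2-SVP to B3LYP/6-31G(d)//B3LYP-D3(BJ)/def2-SVP raises the barrier, counted from the separated molecules, by 10.0 kcal/mol. For the second entry, in electronic energy in the gas phase, the change from B3LYP-D3(BJ)/def2-SVP to M06-2X/6-31G(d)//B3LYP-D3(BJ)/def2-SVP raises the barrier, counted from the separated molecules, by 2.1 kcal/mol. We turn to the next pair of levels, and in electronic energy in the gas phase, the change from B3LYP-D3(BJ)/def2-SVP to ωB97X-D/def2-SVP//B3LYP-D3(BJ)/def2-SVP raises the barrier, counted from the separated molecules, by 5.3 kcal/mol. With its partner on the board, in electronic energy in the gas phase, the change from B3LYP-D3(BJ)/def2-SVP to ωB97X-D/def2-TZVP//B3LYP-D3(BJ)/def2-SVP raises the barrier, counted from the separated molecules, by 15.7 kcal/mol. For the final entry, in electronic energy in the gas phase, the change from B3LYP-D3(BJ)/def2-SVP to ωB97M-V/def2-TZVP//B3LYP-D3(BJ)/def2-SVP raises the barrier, counted from the separated molecules, by 10.9 kcal/mol.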